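How high is the barrier of this step, when one saddle point seems to come with several numbers?

Start with the drawing: `COC(=O)C[N+:7](=[CH2:6])[O-:9].CS(=O)(=O)/[CH:3]=[CH:4]/C>>COC(=O)C[N:7]1[CH2:6][C@H:4](C)[C@@H:3](S(C)(=O)=O)[O:9]1`. On the left, C6 is a methylene end on N7, and N7 also carries O9 and a side chain with the ester group. On the alkene, C3 bears the methylsulfonyl group and C4 bears a methyl group. C6-C4 and O9-C3 are the new bonds, and they close a ring of five atoms: N7, C6, C4, C3 and O9. C6-N7 drops to a single bond, and C4-C3 drops to a single bond.

The step drawn here, read from left to right, is a 1,3-dipolar cycloaddition of a nitrone to an alkene.

The forecaster reasoned that the ester group would lower the energy of the dipole and make it a little less reactive. The methyl group on C4 should add some cost and raise the barrier. The forecaster expected a reaction releasing energy, since two pi bonds would be traded for two sigma bonds. That gain should be tempered by the new ring and by the lost conjugation between the alkene and the sulfonyl group.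

Now we need a convention: unless something else is named, barriers are counted from the separated molecules and given in electronic energy, in the gas phase, at ωB97M-V/def2-TZVP//B3LYP-D3(BJ)/def2-SVP. On that footing the calculation gives a barrier that comes to 6.4 kcal/mol above the separated molecules, in electronic energy at ωB97M-V/def2-TZVP//B3LYP-D3(BJ)/def2-SVP in the gas phase. The blind forecast of 14.5 kcal/mol for the barrier in electronic energy above the separated molecules at ωB97M-V/def2-TZVP//B3LYP-D3(BJ)/def2-SVP in the gas phase turned out 8.1 kcal/mol too high.

Let us go through the kinds of energy in turn. Zero-point vibration comes in first, and the step shows a barrier that comes to 8.3 kcal/mol above the separated molecules, in electronic energy with zero-point energy at ωB97M-V/def2-TZVP//B3LYP-D3(BJ)/def2-SVP in the gas phase.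

The enthalpy of activation is the heat that must go in, at constant pressure, to take the starting molecules to the saddle point.

For this quantity we have a barrier that comes to 7.4 kcal/mol above the separated molecules, in enthalpy at ωB97M-V/def2-TZVP//B3LYP-D3(BJ)/def2-SVP in the gas phase. The next stop is a barrier that comes to 23.2 kcal/mol above the separated molecules, in free energy (harmonic, 1 atm) at ωB97M-V/def2-TZVP//B3LYP-D3(BJ)/def2-SVP in the gas phase. Treating the low modes differently gives a barrier that comes to 23.3 kcal/mol above the separated molecules, in free energy (low modes after Grimme, 1 atm) at ωB97M-V/def2-TZVP//B3LYP-D3(BJ)/def2-SVP in the gas phase. The standard state comes last, with a barrier that comes to 21.3 kcal/mol above the separated molecules, in free energy (harmonic, 1 M) at ωB97M-V/def2-TZVP//B3LYP-D3(BJ)/def2-SVP in the gas phase. Its companion is a barrier that comes to 21.4 kcal/mol above the separated molecules, in free energy (low modes after Grimme, 1 M) at ωB97M-V/def2-TZVP//B3LYP-D3(BJ)/def2-SVP in the gas phase.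

So far the zero has been the separated molecules. The two partners also form a complex at the reactant end of the path, and that minimum is a starting point of its own. Counted from there, the step has a barrier that comes to 17.2 kcal/mol above the complex of the two partners, in electronic energy at ωB97M-V/def2-TZVP//B3LYP-D3(BJ)/def2-SVP in the gas phase. The same zero offers a barrier that comes to 21.7 kcal/mol above the complex of the two partners, in free energy (harmonic, 1 M) at ωB97M-V/def2-TZVP//B3LYP-D3(BJ)/def2-SVP in the gas phase. Counted from the complex of the two partners the barrier in electronic energy at B3LYP-D3(BJ)/def2-SVP in the gas phase is 15.9 kcal/mol higher than counted from the separated molecules. One caution: in a basis of this size each partner borrows the other's basis functions once the two are close, which lowers the complex and the transition state by a few kcal/mol against the separated molecules (basis-set superposition).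

Now look at where the step leads. The path closes with a reaction energy that comes to -27.8 kcal/mol between the minima at the two ends of the path, in electronic energy at ωB97M-V/def2-TZVP//B3LYP-D3(BJ)/def2-SVP in the gas phase. The calculation also returns a reaction energy that comes to -24.6 kcal/mol between the minima at the two ends of the path, in electronic energy at B3LYP-D3(BJ)/def2-SVP in the gas phase. The step then shows a reaction energy that comes to -38.7 kcal/mol between the separate, relaxed molecules of the two sides, in electronic energy at ωB97M-V/def2-TZVP//B3LYP-D3(BJ)/def2-SVP in the gas phase. On the energy of the whole step, the blind forecast of -22.0 kcal/mol for the reaction energy in electronic energy between the separate, relaxed molecules of the two sides at ωB97M-V/def2-TZVP//B3LYP-D3(BJ)/def2-SVP in the gas phase turned out 16.7 kcal/mol too high.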